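In `CC[C:3](C)=[C:9]=O.COC(=O)OC[CH:5]=[O:1]>>CC[C@@:3]1(C)[C:9](=O)[O:1][C@@H:5]1COC(=O)OC`, the bonds to be made are C3-C5 and C9-O1, and none has to be broken outright. As drawn, from left to right, this step is a [2+2] cycloaddition of a ketene with a carbonyl compound to a beta-lactone.

The left-hand molecule is the ketene. Its C3 carries an ethyl group and a methyl group and is doubly bonded to C9, so C3 bears no hydrogen. C9 has only two neighbours: C3 and a doubly bonded oxygen that has no label. The partner is an aldehyde. Its C5 is doubly bonded to O1 and carries one hydrogen and a methylene group. That methylene group is attached to the oxygen of a methyl carbonate group, which places the carbonate one carbon away from C5. The carbonate group, the ethyl group and the methyl group take part in none of the bond changes as drawn.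

The two new bonds pair the atoms across the two molecules: C3 of the ketene joins the aldehyde carbon C5, and the aldehyde oxygen O1 joins C9 of the ketene. In the same step, C3-C9 drops to a single bond and C5-O1 drops to a single bond. Every atom of both partners ends up in one molecule, and nothing is lost.

The product has a new four-membered ring made of C3, C9, O1 and C5. C3 is now a quaternary carbon bearing the ethyl and methyl groups, and C9 is the ring carbonyl carbon, with its unlabelled oxygen still doubly bonded. C5 bears the hydrogen and the methylene group, and the product is drawn with a defined configuration at C3 and at C5.

Geometries from B3LYP-D3(BJ)/def2-SVP; on them electronic energies in the gas phase, barriers from the separated molecules. The barrier of this step: 18.9 kcal/mol at B3LYP-D3(BJ)/def2-SVP; 22.8 kcal/mol at B3LYP-D3(BJ)/def2-TZVP; the move, +3.9 kcal/mol. Over 357 steps of the class, computed alike, that change has a median of +3.0 kcal/mol; its middle eight tenths run from +2.2 kcal/mol to +4.1 kcal/mol: this step lies inside that span. A next step of this class computed alike: its barrier at B3LYP-D3(BJ)/def2-SVP plus the class's median, give or take 1.1 kcal/mol, is what to expect at B3LYP-D3(BJ)/def2-TZVP: it held in eight of ten or more of these steps. Tried on this step: 21.9 kcal/mol expected, 22.8 kcal/mol found at B3LYP-D3(BJ)/def2-TZVP: off by 0.9 kcal/mol, inside the allowance.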